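`C=CC[N:4]=[N+:2]=[N-:9].Clc1ccc([C:1]#[CH:3])cc1`

Only one position changes in this series: the group on N4 of the azide. Five groups are tried there: allyl, methoxymethyl, methyl, ethyl and vinyl. The partner is the same each time, the terminal alkyne `[CH:3]#[C:1]c1ccc(Cl)cc1`, which carries a chlorophenyl group on C1 and a hydrogen on C3.

What happens to every member? The allyl case shows it as drawn: `C=CC[N:4]=[N+:2]=[N-:9].Clc1ccc([C:1]#[CH:3])cc1>>C=CC[n:4]1[n:2][n:9][cH:3][c:1]1-c1ccc(Cl)cc1`. Two new bonds form, N4-C1 and N9-C3, and the azide chain of N4, N2 and N9 closes onto the two alkyne carbons. C1-C3 is drawn as a triple bond on the left and as a ring bond on the right. The drawn product of each member holds a ring of five atoms, with the varied group on a ring nitrogen next to the carbon that bears the chlorophenyl group.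

Where does the difference between the members sit? It sits directly on a reacting atom: N4 takes up the new bond to C1, and the varied group is joined to N4 through a carbon. Read off the azides, the members fall into three groups. The methyl azide `C[N:4]=[N+:2]=[N-:9]` and the ethyl azide `CC[N:4]=[N+:2]=[N-:9]` carry saturated groups of carbon and hydrogen alone. The allyl azide `C=CC[N:4]=[N+:2]=[N-:9]` and the methoxymethyl azide `COC[N:4]=[N+:2]=[N-:9]` each have a methylene on N4, and beyond that methylene stands a carbon-carbon double bond in the one and an oxygen in the other. In the vinyl azide `C=C[N:4]=[N+:2]=[N-:9]`, the carbon on N4 is itself part of a double bond.

How high is the barrier in each group? Heights need a common footing: unless something else is named, an energy here is an electronic energy at ωB97M-V/def2-TZVP on geometries from B3LYP-D3(BJ)/def2-SVP in the gas phase and a barrier is counted from the separated molecules. Start with the allyl and methoxymethyl pair: the barrier in electronic energy above the separated molecules at ωB97M-V/def2-TZVP//B3LYP-D3(BJ)/def2-SVP in the gas phase for the allyl member, 18.7 kcal/mol, and that for the methoxymethyl member, 17.9 kcal/mol, are about the same. For the two saturated groups of carbon and hydrogen, the barrier in electronic energy above the separated molecules at ωB97M-V/def2-TZVP//B3LYP-D3(BJ)/def2-SVP in the gas phase for the methyl member, 19.0 kcal/mol, and that for the ethyl member, 18.3 kcal/mol, are about the same. The vinyl azide, with its double bond directly on N4, comes out with a 20.0 kcal/mol barrier in electronic energy above the separated molecules at ωB97M-V/def2-TZVP//B3LYP-D3(BJ)/def2-SVP in the gas phase for the vinyl member. Across the five azides the calculation finds a range of 2.1 kcal/mol between the lowest and the highest value of the barrier in electronic energy above the separated molecules at ωB97M-V/def2-TZVP//B3LYP-D3(BJ)/def2-SVP in the gas phase in the series.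

Where on the path does the saddle point lie, and how far have the new bonds come there? Charges are IAO charges and bond orders are Wiberg bond orders in the IAO basis, at B3LYP-D3(BJ)/def2-SVP. The transition state is early in all five members. On average the two forming bonds stand at 22% of their change in bond order at the transition state of the vinyl member, and on average the two forming bonds stand at 22% of their change in bond order at the transition state of the methoxymethyl member.

How evenly do N4-C1 and N9-C3 grow? N9-C3 and N4-C1 are about equally far along at the transition state of the methyl member, and N9-C3 and N4-C1 are about equally far along at the transition state of the ethyl member. N9-C3 and N4-C1 are about equally far along at the transition state of the allyl member. As a single figure for each azide, the optimised structures have a synchronicity of 0.92 at the transition state of the allyl member and a synchronicity of 0.92 at the transition state of the ethyl member. For the other three, the calculation arrives at a synchronicity of 0.91 at the transition state of the methyl member, a synchronicity of 0.91 at the transition state of the methoxymethyl member and a synchronicity of 0.86 at the transition state of the vinyl member.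

How does the reaction energy run across the five azides? In rising order of the reaction energy in electronic energy between the separate, relaxed molecules of the two sides at ωB97M-V/def2-TZVP//B3LYP-D3(BJ)/def2-SVP in the gas phase: the allyl member, -74.8 kcal/mol, and the methoxymethyl member, -74.7 kcal/mol, and the ethyl member, -74.3 kcal/mol, and the methyl member, -74.2 kcal/mol, about the same; the vinyl member, -70.7 kcal/mol.

The next quantity is the charge on N4, the atom that carries the varied group. In rising order of the charge on N4 at the transition state: the methoxymethyl member, -0.24 e; the allyl member, -0.21 e, and the ethyl member, -0.21 e, and the methyl member, -0.21 e, about the same; the vinyl member, -0.18 e.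

Does the charge on N4 at the transition state go along with the barrier here?

Among the five members, in every pair that differs in both, the lower barrier in electronic energy above the separated molecules at ωB97M-V/def2-TZVP//B3LYP-D3(BJ)/def2-SVP in the gas phase goes with the more negative charge on N4 at the transition state.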